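The reaction as drawn, `CC[CH:2]=[C:3]=O.CCO[CH:9]=[CH2:5]>>CCO[C@H:9]1[C:3](=O)[C@H:2](CC)[CH2:5]1`, requires two bonds to be made, C2-C5 and C3-C9. The step drawn here, read from left to right, is a [2+2] cycloaddition of a ketene with an alkene to a cyclobutanone. The ketene `CC[CH:2]=[C:3]=O` carries its cumulated double bonds at C2 and C3: C2 bears an ethyl group and one hydrogen, and C3 is bonded to C2 and the oxygen. The alkene `[CH2:5]=[CH:9]OCC` has an ethoxy group on C9, which also bears one hydrogen, and C5 is its methylene end. The carbonyl carbon C3 is joined to the ether-bearing C9, and C2 is joined to the methylene end C5. C2-C3 drops to a single bond, and C9-C5 drops to a single bond. The product `CCO[C@@H:9]1[CH2:5][C@@H:2](CC)[C:3]1=O` is a four-membered ring of carbon atoms running C3, C2, C5, C9, with the ketone at C3 lying between the ethyl-bearing C2 and the ethoxy-bearing C9, and with C5 across from C3. C2 and C9 are stereocentres in the product as drawn, each with one hydrogen. Barriers are heights above the separated molecules; the geometries are those optimised in the gas phase, and a solvent model enters by single-point energies on them; the level is B3LYP-D3(BJ)/def2-SVP throughout, and the kind of energy is electronic. For this step the calculation gives a barrier of 24.0 kcal/mol in the gas phase and of 22.5 kcal/mol in a conductor-like polarizable continuum model of toluene: a change of -1.5 kcal/mol. Taking the 79 counted steps of the class together, a median shift of -1.7 kcal/mol is found, and a span of -3.1 kcal/mol to -0.9 kcal/mol for eight of ten; this step, itself counted, lies within that span. For a further step that belongs to this class, its barrier in the gas phase less 1.7 kcal/mol stands for the one in the conductor-like model of toluene, plus or minus 1.4 kcal/mol, the span's greatest distance from the median; the margin speaks of the shift alone and leaves open whether the continuum model is right; the margin of this class is larger than half of its median shift (1.4 kcal/mol against 1.7 kcal/mol): in eight of ten counted steps the barrier shifts the same way, by -3.1 kcal/mol at one end and -0.9 kcal/mol at the other. Taking this step as the case, 24.0 kcal/mol less 1.7 kcal/mol is 22.3 kcal/mol; computed in the conductor-like model of toluene, the barrier is 22.5 kcal/mol, a distance of 0.2 kcal/mol, inside the margin; without the 1.7 kcal/mol of the rule the gap is 1.5 kcal/mol.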